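Two structures meet in this case, and their substituents can be read off the drawing: `c1ccc([N-:5][N+:3]#[CH:8])cc1.C/[CH:7]=[CH:1]/C>>C[C@@H:7]1[CH:8]=[N:3][N:5](c2ccccc2)[C@H:1]1C`. N5 bears a phenyl group and the negative formal charge, N3 next to it bears the positive one, and C8 at the far end bears one hydrogen. In the alkene, C7 and C1 each bear a methyl group. C8-C7 forms, N5-C1 forms, N3-C8 drops to a double bond, and C7-C1 drops to a single bond, which leaves a ring of five atoms in the product.

The step drawn here, read from left to right, is a 1,3-dipolar cycloaddition of a nitrile imine to an alkene.

The forecaster reasoned that the dipole must bend on the way to the transition state. It reasoned that this distortion would be the main part of the barrier. The phenyl group on N5 should stabilise the dipole, which would raise the barrier. The two methyl groups should raise the occupied orbital energy of the alkene, which would help a dipole that accepts electrons. They should also encumber both forming bonds, especially at C1. The forecaster judged that the barrier would exceed that of a terminal alkene. It expected an exothermic step, since two pi bonds would become two sigma bonds. It reasoned that lost conjugation in the dipole would temper the gain.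

Unless something else is named, barriers are counted from the separated molecules and given in electronic energy, in the gas phase, at ωB97M-V/def2-TZVP//B3LYP-D3(BJ)/def2-SVP.

The calculation finds a barrier of 8.3 kcal/mol in electronic energy above the separated molecules at ωB97M-V/def2-TZVP//B3LYP-D3(BJ)/def2-SVP in the gas phase. The blind forecast of 15.0 kcal/mol for the barrier in electronic energy above the separated molecules at ωB97M-V/def2-TZVP//B3LYP-D3(BJ)/def2-SVP in the gas phase proved 6.7 kcal/mol too high.

This same saddle point carries several numbers. One set of structures, the saddle point and the minima on both sides as optimised at B3LYP-D3(BJ)/def2-SVP, gives a barrier in electronic energy above the separated molecules in the gas phase of 4.5 kcal/mol at B3LYP-D3(BJ)/def2-SVP, 10.5 kcal/mol at B3LYP/6-31G(d), 6.6 kcal/mol at B3LYP-D3(BJ)/def2-TZVP, 9.6 kcal/mol at ωB97X-D/def2-TZVP and 8.3 kcal/mol at ωB97M-V/def2-TZVP. Each of the other values can be set against the one from the level of the geometries. Going from B3LYP-D3(BJ)/def2-SVP to B3LYP-D3(BJ)/def2-TZVP//B3LYP-D3(BJ)/def2-SVP, in electronic energy in the gas phase, raises the barrier, counted from the separated molecules, by 2.1 kcal/mol. In the same comparison, going from B3LYP-D3(BJ)/def2-SVP to B3LYP/6-31G(d)//B3LYP-D3(BJ)/def2-SVP, in electronic energy in the gas phase, raises the barrier, counted from the separated molecules, by 6.0 kcal/mol. Likewise, going from B3LYP-D3(BJ)/def2-SVP to ωB97X-D/def2-TZVP//B3LYP-D3(BJ)/def2-SVP, in electronic energy in the gas phase, raises the barrier, counted from the separated molecules, by 5.1 kcal/mol.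

The medium is the last thing varied here. Going from the gas phase to a conductor-like polarizable continuum model of acetonitrile at B3LYP-D3(BJ)/def2-SVP, in electronic energy, raises the barrier, counted from the separated molecules, by 1.7 kcal/mol; going from the gas phase to the SMD (solvation model based on density) continuum model of acetonitrile at B3LYP-D3(BJ)/def2-SVP, in electronic energy, raises the barrier, counted from the separated molecules, by 1.1 kcal/mol. Going from the gas phase to a conductor-like polarizable continuum model of toluene at B3LYP-D3(BJ)/def2-SVP, in electronic energy, moves the barrier, counted from the separated molecules, by 1.0 kcal/mol: the two values count as about the same; going from the gas phase to the SMD (solvation model based on density) continuum model of toluene at B3LYP-D3(BJ)/def2-SVP, in electronic energy, moves the barrier, counted from the separated molecules, by 0.5 kcal/mol: the two values count as about the same.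

There remains the place where the step leads. The path closes with a reaction energy of -57.7 kcal/mol in electronic energy between the minima at the two ends of the path at B3LYP-D3(BJ)/def2-SVP in the gas phase. The calculation reaches a reaction energy of -63.8 kcal/mol in electronic energy between the minima at the two ends of the path at ωB97M-V/def2-TZVP//B3LYP-D3(BJ)/def2-SVP in the gas phase. It also yields a reaction energy of -68.4 kcal/mol in electronic energy between the separate, relaxed molecules of the two sides at ωB97M-V/def2-TZVP//B3LYP-D3(BJ)/def2-SVP in the gas phase. The blind forecast of -52.0 kcal/mol for the reaction energy in electronic energy between the separate, relaxed molecules of the two sides at ωB97M-V/def2-TZVP//B3LYP-D3(BJ)/def2-SVP in the gas phase proved 16.4 kcal/mol too high.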